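`FC(F)(F)[C:6]([CH:2]=[CH2:5])=[O:1].CCO[CH:7]=[CH2:8]`

A trifluoromethyl group sits on C6 and an ethoxy group on C7: that much you can read straight off the structures in `FC(F)(F)[C:6]([CH:2]=[CH2:5])=[O:1].CCO[CH:7]=[CH2:8]>>CCO[C@@H:7]1[O:1][C:6](C(F)(F)F)=[CH:2][CH2:5][CH2:8]1`. What else stands beside the reacting atoms? In the ketone `[CH2:5]=[CH:2][C:6](=[O:1])C(F)(F)F`, C6 carries O1 through a double bond and is joined to C2, and C2 carries the terminal methylene carbon C5 through a second double bond. So you are looking at a chain of four atoms, O1, C6, C2 and C5, with two double bonds on either side of the single bond C2-C6. In the enol ether `[CH2:8]=[CH:7]OCC`, the ethoxy oxygen stands on C7, and C7 carries the terminal methylene carbon C8 through a double bond.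

Where do the two molecules join? Look at the product, `CCO[C@H:7]1[CH2:8][CH2:5][CH:2]=[C:6](C(F)(F)F)[O:1]1`. C5 is bonded to C8 there and O1 to C7, so you have two new bonds, C5-C8 and O1-C7, and each end of the chain has found one end of the alkene. What becomes of the double bonds? Three are drawn in the reactants, and each of them changes: C6-O1 drops to a single bond, C5-C2 drops to a single bond, and C8-C7 drops to a single bond. C2-C6 rises to a double bond, and that is the one double bond left in the product, with the trifluoromethyl group on C6. Now walk round the product: O1, C6, C2, C5, C8, C7 and back to O1, a ring of six atoms. C7 bears the ethoxy group and is joined to O1 as well, so two oxygens stand on that one carbon. All these bond changes belong to one step: at its transition state the reacting atoms form a ring of six atoms, and the shape is exo.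

How high is the barrier to that saddle point? Energies are electronic, at B3LYP-D3(BJ)/def2-SVP; the barrier is counted from the complex of the two partners; each number in a solvent rests on single points at the gas-phase geometries and is set against the gas phase; 0.5 kcal/mol or less counts as about the same. The calculation finds a barrier of 10.1 kcal/mol in the gas phase. In acetonitrile the conductor-like model lowers the barrier by 1.7 kcal/mol and SMD lowers it by 2.4 kcal/mol. In toluene the conductor-like model lowers the barrier by 0.9 kcal/mol and SMD lowers it by 1.6 kcal/mol. In the conductor-like model the barrier comes out 0.8 kcal/mol lower in acetonitrile than in toluene. By charge is meant the IAO charge. The labelled atoms are O1, C2, C5, C6, C7 and C8 as drawn: C5-C8 and O1-C7 form at them, C2-C6 rises to a double bond, and C5-C2, C6-O1 and C8-C7 each drop to a single bond. At the transition state the labelled atoms bear 0.14 e more charge, signs aside, than at the reactant end of the path. Take 100 steps computed alike whose labelled atoms bear over 0.10 e more charge, signs aside, at the transition state: acetonitrile in the conductor-like model lowers the barrier in 64 of them, leaves it about the same in 20 and raises it in 16; this step is among the 64 with the lower barrier; in SMD acetonitrile lowers this step's barrier.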